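What happens in the step `O=[C:4]=[O:3].C=[CH:1][NH2:7]>>C=[CH:1][O:3][C:4](=O)[NH2:7]`, how far apart do its barriers lie between two kinds of calculation, and what do I allow for on a next step of its class?

The bonds to be made are C4-N7 and C1-O3, and the bond to be broken is N7-C1. By its class are meant the steps of two public data sets, computed anew, that share its pattern of bonds formed, broken and changed in order between the same elements. Now take the two molecules one at a time. `O=[C:4]=[O:3]` is carbon dioxide: C4 is the central carbon, with a double bond to O3 and a double bond to another oxygen that carries no label. Neither oxygen bears anything else. `C=[CH:1][NH2:7]` is vinylamine, an open chain of two carbons and one nitrogen. C1 bears a hydrogen, the amino nitrogen N7 and, through a carbon-carbon double bond, a methylene end. N7 bears two hydrogens and has C1 as its one carbon neighbour. Neither molecule carries a formal charge, and neither contains a ring.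

The step joins these two molecules. N7 leaves C1 and binds to C4, while O3 binds to C1 and keeps its link to C4. In the same step, C4-O3 drops to a single bond. At the saddle point, C1, O3, C4 and N7 form a ring of four atoms. None of the hydrogens changes the atom it sits on. The product is `C=[CH:1][O:3][C:4]([NH2:7])=O`, vinyl carbamate: O3 now links C1 to C4, C1 bears O3 in place of N7, and C4 bears N7 as well as its two oxygens.

Barriers from the separated molecules, in electronic energy, in the gas phase, on geometries optimised at B3LYP-D3(BJ)/def2-SVP. 69.0 kcal/mol at M06-2X/def2-TZVP, 67.5 kcal/mol at ωB97M-V/def2-TZVP: this step's barrier moves by -1.5 kcal/mol between the two. Its class, 121 steps computed alike, has a median of -1.0 kcal/mol for that change, with eight of ten from -2.4 kcal/mol to -0.1 kcal/mol: this step lies inside that span. A next step of this class computed alike: its barrier at M06-2X/def2-TZVP plus the class's median, give or take 1.4 kcal/mol, is what to expect at ωB97M-V/def2-TZVP: it held in eight of ten or more of these steps. For this step the sum is 68.0 kcal/mol and the barrier at ωB97M-V/def2-TZVP 67.5 kcal/mol: 0.5 kcal/mol apart, within the allowance; with nothing added the two barriers lie 1.5 kcal/mol apart; this step is one of the 121 steps counted.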